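`Oc1nc(nc2c1ncn2[C@H]1[C@H](O)[C@H]2C(=C1)C[C:5](CC(=O)O)O2)N.C([CH:1]=[CH2:3])#N`

The one bond to make is C5-C3, and no bond has to break, in this step: `Oc1nc(nc2c1ncn2[C@H]1[C@H](O)[C@H]2C(=C1)C[C:5](CC(=O)O)O2)N.C([CH:1]=[CH2:3])#N>>c1(O)c2c(nc(N)n1)n(cn2)[C@H]1[C@@H]([C@@H]2O[C@:5](CC2=C1)([CH2:3][CH:1]C#N)CC(=O)O)O`. C3-C1 falls to a single bond. As drawn, the step is an attack of a carbon radical on an alkene bearing an acceptor group. In the substrate C5 carries the unpaired electron, and it also bears the ring oxygen, a ring methylene and a second methylene that links it to the carboxylic acid group. In the acrylonitrile C3 is the bare methylene end of the alkene, and C1 holds the cyano group. In the product the unpaired electron sits on C1, beside the cyano group, and C5 has four non-hydrogen neighbours. How close do C5 and C3 come at the saddle point? How much has C3-C1 stretched at that same point? The computation finds C5-C3 at 2.29 Å in the transition state, beside a C5-C3 separation of 1.55 Å in the path's last minimum. On the alkene side, the optimised structures have C3-C1 of length 1.33 Å at the reactant end, a C3-C1 distance of 1.36 Å at the saddle and a C3-C1 distance of 1.49 Å in the path's last minimum. How large is the barrier, and where does the step finish in energy? The structures and energies were obtained with the neural network potential OrbMol v2. For what comes next, values are gas-phase electronic energy, measured from the partners' complex. The addition has a 3.5 kcal/mol barrier. For the whole step, the calculation reports a reaction energy of -22.1 kcal/mol, between the two end minima. The barrier is counted from a single arrangement and conformer of the partners, and a lower one is not ruled out. The potential imitates ωB97M-V in def2-TZVPD.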